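The difluoromethyl member is `O=[C:8]=[CH:1]Br.FC(F)[CH:7]=[O:6]>>O=[C:8]1[C@H:1](Br)[C@H:7](C(F)F)[O:6]1` and the 3-nitrophenyl member is `O=[C:8]=[CH:1]Br.O=[N+]([O-])c1cccc([CH:7]=[O:6])c1>>O=[N+]([O-])c1cccc([C@@H:7]2[C@H:1](Br)[C:8](=O)[O:6]2)c1`.

The two reactions drawn here belong to one class: read from left to right, each is a [2+2] cycloaddition of a ketene with a carbonyl compound to a beta-lactone.

Same in both: the ketene, with C8 doubly bonded to its own oxygen and to C1, and with C1 carrying one hydrogen and one bromine. Same again: the aldehyde function of the partner, with C7 doubly bonded to O6 and carrying one hydrogen. Two bonds form in each reaction, C1-C7 and C8-O6. No atom leaves, and no bond breaks outright. C1-C8 drops to a single bond, and C7-O6 drops to a single bond.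

Each product is a beta-lactone, a four-membered ring. Going round it: C8 to C1 to C7 to O6 and back to C8. C8 keeps its other oxygen as a carbonyl outside the ring, C1 keeps its bromine, and C7 keeps its hydrogen. C1 and C7 are both drawn as stereocentres.

One group differs, and it stands directly on C7, an atom of the new C1-C7 bond. In the difluoromethyl member it is a single carbon bearing two fluorines and one hydrogen. In the 3-nitrophenyl member it is a benzene ring bonded to C7 through one ring carbon. Its nitro group is further off from the reacting atoms, with one ring carbon between that attachment point and the carbon bearing the nitro group.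

A gap is called only where it is larger than 1.0 kcal/mol; for either member a barrier is the height above the separated molecules; the geometries come from B3LYP-D3(BJ)/def2-SVP for both levels; the numbers compared are electronic energies in the gas phase.

At B3LYP-D3(BJ)/def2-SVP the calculation gives 14.5 kcal/mol for the difluoromethyl member and 14.5 kcal/mol for the 3-nitrophenyl member, alike to the tenth and so too close to call.

The barriers at ωB97M-V/def2-TZVP are 18.5 kcal/mol for the difluoromethyl member and 20.3 kcal/mol for the 3-nitrophenyl member, a gap of 1.8 kcal/mol with the difluoromethyl member as the lower.

Between B3LYP-D3(BJ)/def2-SVP and ωB97M-V/def2-TZVP the two barriers move by +4.0 kcal/mol (the difluoromethyl member) and +5.8 kcal/mol (the 3-nitrophenyl member); the gap between the two, counted as the 3-nitrophenyl member's barrier less the difluoromethyl member's, changes from 0.0 kcal/mol to +1.8 kcal/mol, by 1.8 kcal/mol.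

Across 461 counted pairs of 357 reactions in this class, a gap moves by 0.7 kcal/mol in the median where a barrier moves by 4.7 kcal/mol (sizes alone), and by 1.5 kcal/mol or less in eight pairs of ten; taken over the 338 pairs whose gap is called at B3LYP-D3(BJ)/def2-SVP: the same order at ωB97M-V/def2-TZVP in 306, the other order in 4, too close to call in 28; the class's count takes in this pair too.

Where a further pair of the class comes in, carry the gap over from B3LYP-D3(BJ)/def2-SVP to ωB97M-V/def2-TZVP unchanged and allow 1.5 kcal/mol, which covers eight cases of ten; the barriers themselves move at least twice as far: 4.7 kcal/mol in the median against 0.7 kcal/mol; these numbers are on the change of level alone, not on how true either level is.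

Worked on this pair: a move of 1.8 kcal/mol, beyond the allowance of 1.5 kcal/mol; at B3LYP-D3(BJ)/def2-SVP the two are too close to call; at ωB97M-V/def2-TZVP the difluoromethyl member has the lower barrier.

How often such an estimate holds was counted on some computed cases of the class; for further cases it may hold less often.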